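On seeing two carbonyl groups set against each other, the forecaster thought of a four-membered ring closing in a single closed-shell event. The forecaster reasoned that joining two double bonds in this way is electronically disfavoured, so that the barrier should be high. It reasoned further that the ring product would give back too little for the two lost double bonds, so the step should run uphill. From a hard closing and an uphill product the forecaster concluded that the transition state should lie late, with both new bonds substantially made.

What can be read off the drawings alone? To name the players, partner A is `C[C:9](=[O:2])O`, which bears O2 and C9, and partner B is `N[CH:6]=[O:3]`, which bears O3 and C6. The whole change is `C[C:9](O)=[O:2].N[CH:6]=[O:3]>>C[C:9]1(O)[O:3][CH:6](N)[O:2]1`. C9-O3 forms and O2-C6 forms, and the four reacting atoms make up the ring of the product `C[C:9]1(O)[O:3][CH:6](N)[O:2]1`. C9 keeps its methyl and hydroxyl groups, and C6 keeps its amino group.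

Which of the two new bonds did the forecaster expect to be the tighter one at the saddle point? The forecaster argued that the amino group pushes electrons onto O3, so that O3 should be the better nucleophile of the two oxygens. It reasoned that C9 should be the more electrophilic carbon, since C9 bears two oxygens. The forecaster held that O2 would be the weaker donor and that C6 would be the poorer acceptor. C9-O3 was therefore expected to look like a long single bond at the transition state, while O2-C6 was expected to remain clearly stretched.

What has to be known to test this? The geometry comes up for inspection at once. The calculation gives lengths of 1.71 Å for C9-O3 and 1.90 Å for O2-C6 at the transition state. How much bonding do these distances carry? A convention is needed here: bond orders are Wiberg bond orders in the IAO basis and charges are IAO charges, at B3LYP-D3(BJ)/def2-SVP. With that settled, the calculation finds that the bond order of C9-O3 at the transition state, 0.51, is larger than that of O2-C6, 0.35. How far along is the ring as a whole? By the calculation, on average the two forming bonds stand at 48% of their change in bond order at the transition state. Which way does charge move between the two molecules? By the same analysis, partner B has given up 0.14 e of charge at the transition state.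

How high is the climb? Before any energy can be quoted its terms must be fixed: energies are given in electronic energy at ωB97M-V/def2-TZVP//B3LYP-D3(BJ)/def2-SVP in the gas phase, unless something else is named, and a barrier is counted from the complex of the two partners. The calculation then gives a 46.2 kcal/mol barrier in electronic energy above the complex of the two partners at ωB97M-V/def2-TZVP//B3LYP-D3(BJ)/def2-SVP in the gas phase. Where does the path end? The calculation gives a reaction energy of 25.4 kcal/mol in electronic energy between the minima at the two ends of the path at ωB97M-V/def2-TZVP//B3LYP-D3(BJ)/def2-SVP in the gas phase.

What became of each guess? On the height of the climb, the blind forecast of 44.0 kcal/mol for the barrier in electronic energy above the complex of the two partners at ωB97M-V/def2-TZVP//B3LYP-D3(BJ)/def2-SVP in the gas phase came out 2.2 kcal/mol too low. On the bond to the amide oxygen, the blind forecast of 1.75 Å for C9-O3 at the transition state came out 0.04 Å too long, which counts as a hit. On the other new bond, the forecast of 2.05 Å for O2-C6 came out 0.15 Å too long, which counts as a hit. On where the saddle point lies along the path, the blind forecast that the transition state would be late does not hold: the transition state is central.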